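`c1ccc(/[CH:5]=[CH:3]/[CH2:4][N:6]=[N+:9]=[N-:2])cc1`

Notes to self on one step, starting from the drawn groups. The phenyl ring sits directly on C5, which also carries one hydrogen and is one end of a carbon-carbon double bond, drawn E. C3 is the other end of that double bond; it carries one hydrogen and the methylene carbon C4. C4 carries two hydrogens and the azide group, attached through N6. The azide runs N6, N9, N2 in that order, with a positive formal charge on N9 and a negative one on the terminal N2. One molecule goes in and one comes out, with the same atoms on both sides: `c1ccc(/[CH:5]=[CH:3]/[CH2:4][N:6]=[N+:9]=[N-:2])cc1>>c1ccc([C@H:5]([N:2]=[N+:9]=[N-:6])[CH:3]=[CH2:4])cc1`.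

The step drawn here, read from left to right, is a [3,3]-sigmatropic shift of an allylic azide (Winstein rearrangement).

Read the reacting atoms as a chain: C5, C3, C4, N6, N9, N2. Its two ends are C5 and N2. N2-C5 forms, joining those ends. N6-C4 breaks, so the azide group leaves C4. C4-C3 rises to a double bond and C3-C5 drops to a single bond. One bond forms and one breaks, and the carbon-carbon double bond has shifted along the chain. The azide group is drawn with two nitrogen-nitrogen double bonds on both sides, but its ends have swapped roles. In the product N2 is the nitrogen on carbon, N6 is terminal with the negative formal charge, and N9 stays central with the positive one. C5 now bears the phenyl ring, a hydrogen, N2 and C3, four different groups, and is drawn as one enantiomer. C4 is now a methylene end.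

On geometries from B3LYP-D3(BJ)/def2-SVP throughout: electronic energies in the gas phase, with barriers from the reactant at its lowest located minimum. Between B3LYP/def2-SVP and B3LYP-D3(BJ)/def2-SVP this step's barrier moves by -2.8 kcal/mol: from 28.0 kcal/mol to 25.2 kcal/mol. Of its class 46 steps are computed alike: for them that move has a median of -2.7 kcal/mol, and eight of ten lie between -2.9 kcal/mol and -2.3 kcal/mol: this step lies inside that span. For a next step of this class computed alike: add the class's median to the barrier at B3LYP/def2-SVP and allow for 0.4 kcal/mol: in eight of ten or more of these steps the sum lay that near the barrier at B3LYP-D3(BJ)/def2-SVP. On this step itself 28.0 kcal/mol with the median added gives 25.3 kcal/mol, 0.1 kcal/mol from the 25.2 kcal/mol at B3LYP-D3(BJ)/def2-SVP: within that allowance; with nothing added the two barriers lie 2.8 kcal/mol apart; this step is itself among the 46 steps counted.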